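Which groups sit on the reacting atoms of `C[c:9]1nc[cH:6][n:7][n:4]1.c1cncc([C:1]#[CH:5])c1>>C[c:9]1nc[cH:6][cH:5][c:1]1-c1cccnc1.[N:7]#[N:4]`? In the six-membered ring of `C[c:9]1nc[cH:6][n:7][n:4]1`, with three nitrogens in it, C9 carries a methyl group and C6 a hydrogen. C9 stands next to N4, C6 stands next to N7, and N4 and N7 are bonded to each other. In the alkyne `[CH:5]#[C:1]c1cccnc1`, C1 carries a pyridine ring and the end carbon C5 carries a hydrogen.

Which bonds must change? Two bonds form, C9-C1 and C6-C5. Two break, C9-N4 and N7-C6. N4 and N7 leave the ring as `N#N`. What remains is the six-membered ring of `C[c:9]1nc[cH:6][cH:5][c:1]1-c1cccnc1`, with the methyl group on C9 and the pyridine ring on the neighbouring C1.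

What kind of step is this, and what does its path look like? The saddle point and the minima on both sides were optimised at B3LYP-D3(BJ)/def2-SVP in the gas phase. As drawn, from left to right, this step is a Diels-Alder reaction of a triazine or pyridazine with an alkyne in which dinitrogen leaves in the same kinetic step. From the saddle point the path followed at this level leads down to the aromatic ring and dinitrogen and passes the bicyclic adduct's geometry without stopping at a minimum.

How high is the barrier at the level of those geometries? What follows is electronic energy at B3LYP-D3(BJ)/def2-SVP in the gas phase, with each barrier counted from the separated molecules, wherever nothing else is named. This step has a 19.0 kcal/mol barrier at B3LYP-D3(BJ)/def2-SVP in the gas phase, in electronic energy, above the separated molecules in the calculation.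

What do other levels give for this saddle point? Each of them is a single point on those geometries. A second functional on the same basis set brings a 16.1 kcal/mol barrier at PBE0-D3(BJ)/def2-SVP//B3LYP-D3(BJ)/def2-SVP in the gas phase, in electronic energy, above the separated molecules. A third functional on that basis set brings a 22.9 kcal/mol barrier at ωB97X-D/def2-SVP//B3LYP-D3(BJ)/def2-SVP in the gas phase, in electronic energy, above the separated molecules. With that third functional, a change of basis set then brings a 24.0 kcal/mol barrier at ωB97X-D/6-311+G(d,p)//B3LYP-D3(BJ)/def2-SVP in the gas phase, in electronic energy, above the separated molecules.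

What becomes of the reaction energy across the same levels? The calculation opens with a -95.1 kcal/mol reaction energy at B3LYP-D3(BJ)/def2-SVP in the gas phase, in electronic energy, between the separate, relaxed molecules of the two sides. The second functional brings a -96.9 kcal/mol reaction energy at PBE0-D3(BJ)/def2-SVP//B3LYP-D3(BJ)/def2-SVP in the gas phase, in electronic energy, between the separate, relaxed molecules of the two sides. The third functional brings a -97.8 kcal/mol reaction energy at ωB97X-D/def2-SVP//B3LYP-D3(BJ)/def2-SVP in the gas phase, in electronic energy, between the separate, relaxed molecules of the two sides. The change of basis set brings a -97.3 kcal/mol reaction energy at ωB97X-D/6-311+G(d,p)//B3LYP-D3(BJ)/def2-SVP in the gas phase, in electronic energy, between the separate, relaxed molecules of the two sides.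

How far does each of these barriers stand from the one at the level of the geometries? For the second functional, in electronic energy in the gas phase, the change from B3LYP-D3(BJ)/def2-SVP to PBE0-D3(BJ)/def2-SVP//B3LYP-D3(BJ)/def2-SVP lowers the barrier, counted from the separated molecules, by 2.9 kcal/mol. For the third functional, in electronic energy in the gas phase, the change from B3LYP-D3(BJ)/def2-SVP to ωB97X-D/def2-SVP//B3LYP-D3(BJ)/def2-SVP raises the barrier, counted from the separated molecules, by 3.9 kcal/mol. And with the change of basis set, in electronic energy in the gas phase, the change from B3LYP-D3(BJ)/def2-SVP to ωB97X-D/6-311+G(d,p)//B3LYP-D3(BJ)/def2-SVP raises the barrier, counted from the separated molecules, by 5.0 kcal/mol.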